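You want the bonds that have to be made and broken, named by their atom labels, and you read them off the drawing: `[CH2:9]=[CH:4][CH:8]=[O:2].CCO[CH:7]=[CH2:3]>>CCO[C@H:7]1[CH2:9][CH:4]=[CH:8][O:2][CH2:3]1`. The step drawn here, read from left to right, is a hetero-Diels-Alder reaction of a heterodiene with an alkene. What are the molecules on the left? One is `[CH2:9]=[CH:4][CH:8]=[O:2]`, an aldehyde in which the methylene carbon C9 is double-bonded to C4, C4 is singly bonded to C8, and C8, carrying one hydrogen, is double-bonded to O2. The other is `[CH2:3]=[CH:7]OCC`, where C7 carries an ethoxy group and one hydrogen and is double-bonded to the methylene carbon C3. And on the right? You have one molecule, `CCO[C@H:7]1[CH2:9][CH:4]=[CH:8][O:2][CH2:3]1`, a six-membered ring running through O2, C3, C7, C9, C4 and C8, with C7 drawn as a stereocentre. Which bonds are new? C9-C7 forms, and O2-C3 forms. Which double bonds are gone? C9-C4 drops to a single bond, C8-O2 drops to a single bond, and C7-C3 drops to a single bond, while C4-C8 rises to a double bond. The energies are electronic, in the gas phase; the geometries come from B3LYP-D3(BJ)/def2-SVP and stay the same at both levels; reaction energies are differences between the separate, relaxed molecules of the two sides. This step's reaction energy reads -26.9 kcal/mol at B3LYP-D3(BJ)/def2-SVP and -19.8 kcal/mol at B3LYP-D3(BJ)/def2-TZVP: the reaction energy shifts by +7.1 kcal/mol. For this class (174 counted steps), the shift has a median of +7.1 kcal/mol, eight of ten from +6.6 kcal/mol to +7.9 kcal/mol; among those counted, this step lies inside that span. For a further step of this class, the estimate of the reaction energy at B3LYP-D3(BJ)/def2-TZVP is the value at B3LYP-D3(BJ)/def2-SVP plus 7.1 kcal/mol, allowing 0.8 kcal/mol, as far as that span reaches from the median; such a margin covers the move from one level to the other and says nothing of the error left at the second. On this step -26.9 kcal/mol plus 7.1 kcal/mol gives -19.8 kcal/mol, which is the value computed at B3LYP-D3(BJ)/def2-TZVP to the tenth.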